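`CC(C)(C)/[CH:1]=[CH:6]/[CH2:9][SiH:5](C)C>>CC(C)(C)[C@H:1]([SiH:5](C)C)[CH:6]=[CH2:9]`

`C[SiH:5](C)[CH2:9]/[CH:6]=[CH:1]/c1cccc(Cl)c1>>C[SiH:5](C)[C@@H:1](c1cccc(Cl)c1)[CH:6]=[CH2:9]`

One class holds both reactions shown: taken from left to right as drawn, either one is a 1,3-silyl shift of an allylsilane.

Common to both reactions are a three-carbon chain, C1, C6 and C9, and a dimethylsilyl group that carries one hydrogen on Si5. On the left-hand side of each reaction stands an allylsilane: C9 is a methylene carbon bonded to Si5 and to C6, and C6 is joined by a double bond to C1. On the right-hand side stands the isomer in which Si5 is bonded to C1, while C6 and C9 form a vinyl group with C9 as its terminal methylene. The bond changes are the same in both reactions. The Si5-C1 bond forms and the Si5-C9 bond breaks. C6-C1 drops to a single bond, and C9-C6 rises to a double bond. The one group that is changed is the substituent on C1: a tert-butyl group in the tert-butyl member, a 3-chlorophenyl group in the 3-chlorophenyl member. On each side of both reactions this group sits directly on C1, an atom whose bonds change. In the 3-chlorophenyl member the chlorine stands further off, on the ring carbon meta to the point of attachment.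

One definition serves both members: right-hand side less left-hand side, taken between the reactant and the product, each at its lowest located minimum; reaction energies are ranked with their signs, the more negative being the lower, and not ranked at 1.0 kcal/mol or less apart; the four reaction energies are computed at B3LYP-D3(BJ)/def2-SVP for the gas phase; the four numbers rest on the structures optimised at B3LYP-D3(BJ)/def2-SVP, on which the harmonic frequencies are computed at the same level; in the free energies the temperature is 298.15 K and each molecule is an ideal gas at 1 atm.

The tert-butyl member has a reaction energy of 4.2 kcal/mol in electronic energy, the 3-chlorophenyl member one of 5.4 kcal/mol; the difference comes to 1.2 kcal/mol, and the lower value belongs to the tert-butyl member.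

In free energy the tert-butyl member shows a reaction energy of 5.8 kcal/mol, the 3-chlorophenyl member one of 5.8 kcal/mol, one and the same value to the tenth: no lower member is named.

The difference, the 3-chlorophenyl member's reaction energy less the tert-butyl member's, is itself a reaction energy: that of a formal exchange, the 3-chlorophenyl member's reaction run forwards and the tert-butyl member's run backwards.

The tert-butyl member's reaction energy shifts by +1.6 kcal/mol between electronic energy and free energy; the 3-chlorophenyl member's shifts by +0.4 kcal/mol; the difference was +1.2 kcal/mol and becomes 0.0 kcal/mol: a change of 1.2 kcal/mol.

In this class, where 241 pairs of 183 reactions are counted, signs aside, the median is 0.4 kcal/mol for a reaction energy's shift and 0.4 kcal/mol for a difference's change, and 0.9 kcal/mol bounds the change in eight pairs out of ten; of 133 pairs with a lower member in electronic energy, that member is still the lower in free energy in 111, the other one in none, and the call is too close in 22; this pair was itself counted.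

In the case of one more pair from this class, estimate the difference in free energy by the one in electronic energy; eight times out of ten the two lie within 0.9 kcal/mol; the ranking is kept in 111 of 133 ranked pairs; here the difference is no steadier than a single reaction energy, whose median shift is 0.4 kcal/mol against 0.4 kcal/mol; the counts compare one setting with the other and give no verdict on the harmonic treatment.

For this pair the rule is off by 1.2 kcal/mol, a miss outside the 0.9 kcal/mol that covers eight pairs in ten; and a ranking is possible in electronic energy (the tert-butyl member lower) but not in free energy.

How often such an estimate holds was counted on some computed cases of the class; for further cases it may hold less often.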